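Notes to self on the one-step swap `C[O:9][CH2:8][C:5](C)(C)[NH:7]C>>C[O:9][C:5](C)(C)[CH2:8][NH:7]C`. The forecaster could see the two drawn structures, reactant `CNC(C)(C)COC` and product `CNCC(C)(C)OC`, the list of bonds that change, and the method and medium it was asked about. It could see no energy, no geometry and no charge from the calculation.

What the drawing says: the methylamino nitrogen N7 sits on the carbon C5, which also carries two methyl groups, and the methoxy oxygen O9 sits on the neighbouring methylene carbon C8. In the product the two groups have traded places. C8-N7 forms and C5-O9 forms. C8-O9 breaks and C5-N7 breaks. The reacting atoms N7, C5, C8 and O9 make a ring of four atoms at the saddle point.

The forecaster pictured both heteroatoms moving at once, each bridging the two carbons. It reasoned that two strong single bonds would be partly broken while the new ones were only partly made. It thought that nothing in the saturated skeleton could spread out the partly broken bonds. The barrier was therefore expected to be very high, out of reach for a thermal process. The forecaster judged the swap to be close to thermoneutral, so that nothing should pull the saddle point toward either end. A transition state in the middle of the path was what it expected. For the oxygen it guessed a position roughly midway between the carbons, and it expected O9 to stay slightly closer to C8 than to C5.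

Now the computed geometry, starting with the oxygen. On the leaving side the optimised structures have C8-O9 at 1.41 Å at the reactant end of the path and then C8-O9 at 2.32 Å at the transition state. On that distance, the forecast of 1.95 Å for C8-O9 came out 0.37 Å too short. On the arriving side the saddle point has C5-O9 at 2.40 Å, against C5-O9 at 1.43 Å at the product end of the path. The blind forecast of 2.05 Å for C5-O9 at the transition state came out 0.35 Å too short. The nitrogen side of the ring shows C8-N7 at 1.57 Å and C5-N7 at 1.68 Å.

For the electronic side I need a convention: the charges are IAO charges and the bond orders are of Wiberg's kind, in the IAO basis, at B3LYP-D3(BJ)/def2-SVP. Bond by bond, C8-O9 has made 92% of its change in bond order at the transition state, and C8-N7 has made 78% of its change in bond order. For the other pair, C5-N7 has made 33% of its change in bond order, and C5-O9 has made 8% of its change in bond order. Over the whole set, the four forming and breaking bonds have made 52% of their change in bond order on average. Regarding where the saddle point lies, the blind forecast that the transition state would be central holds: the transition state is central. The oxygen goes from O9 with a charge of -0.39 e at the reactant end of the path to O9 with a charge of -0.77 e at the transition state, and the nitrogen from N7 with a charge of -0.41 e at the reactant end of the path to N7 with a charge of -0.23 e at the transition state.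

Energies come at the end, and the convention for these notes is this: unless something else is named, an energy here is an electronic energy at ωB97M-V/def2-TZVP on geometries from B3LYP-D3(BJ)/def2-SVP in the gas phase, and a barrier is counted from the minimum at the reactant end of the path. The two ends of the path are separated by a 0.6 kcal/mol reaction energy in electronic energy between the minima at the two ends of the path at ωB97M-V/def2-TZVP//B3LYP-D3(BJ)/def2-SVP in the gas phase. Checking the functionals against each other, keeping the structures of the saddle point and of the minima on both sides as B3LYP-D3(BJ)/def2-SVP gave them, the barrier in electronic energy above the minimum at the reactant end of the path in the gas phase is 79.1 kcal/mol at B3LYP-D3(BJ)/def2-SVP, 79.5 kcal/mol at M06-2X/def2-TZVP and 78.3 kcal/mol at ωB97M-V/def2-TZVP. For the height of the climb, the blind forecast of 61.0 kcal/mol for the barrier in electronic energy above the minimum at the reactant end of the path at ωB97M-V/def2-TZVP//B3LYP-D3(BJ)/def2-SVP in the gas phase came out 17.3 kcal/mol too low.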